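On seeing `c1c(-c2cc3c(n[nH]c3NC(NCC)=O)[n:6]n2)occ1.[CH3:7][Cl:1]>>n1c2[n+:6](nc(-c3occc3)cc2c(NC(=O)NCC)[nH]1)[CH3:7].[Cl-:1]` the forecaster reasoned that the ring nitrogen N6 would use its lone pair to attack the methyl carbon C7 from the back while chloride left.

Which bonds change? The change drawn is an SN2 attack on an alkyl halide by the ring nitrogen of a pyridine-type heteroarene. Two bonds are at stake: N6-C7 forms and C7-Cl1 breaks. The product `O=C(Nc1[nH]nc2[n+:6](nc(cc12)-c1ccco1)[CH3:7])NCC` carries the methyl group on N6, with a formal positive charge on that nitrogen, and chloride `[Cl-]` is the other product.

How costly should that be? The forecaster reasoned that two neutral molecules would become a cation and an anion. It argued that this charge separation should be strongly disfavoured with nothing around to absorb it. The forecaster expected the neighbouring ring nitrogen to lower the basicity of N6. It expected the fused pyrazole ring, the urea nitrogen and the furan ring to offset this in part. The forecaster reasoned that the electronic barrier should be raised further by the free-energy cost of combining two molecules into one.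

And the shape of the transition state? The forecaster pictured a late one. It expected C7-Cl1 to be stretched well beyond its normal length and N6-C7 to be fairly short.

How high does the barrier lie? The neural network potential OrbMol v2 supplied the energies and geometries. For all that follows, the scale is gas-phase free energy (298 K, 1 atm, Grimme's treatment of low modes), from the separated molecules, except where stated. In the calculation this step has a barrier of 42.6 kcal/mol. The blind forecast of 42.0 kcal/mol for the barrier lies 0.6 kcal/mol under the calculated value. The path was followed from one initial conformer.

What angle do the three reacting atoms make? The computed structure has N6-C7-Cl1 at 178° in the transition state.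

How far have the two bonds changed? GFN2-xTB provided the Wiberg bond orders and the charges. The calculation shows N6-C7 with a bond order of 0.60 at the saddle point and C7-Cl1 with a bond order of 0.28.

Which way has charge moved between the two molecules? The substrate has given up charge at the saddle point, and the chloromethane has taken up charge at the saddle point.

What of the bond that breaks? The optimised structures give C7-Cl1 of length 1.79 Å at the reactant end and C7-Cl1 at 2.44 Å at the saddle point. The forecast of 2.40 Å for C7-Cl1 is 0.04 Å shorter than the calculated value.

What of the bond that forms? The computed geometries have an N6-C7 length of 1.49 Å in the path's last minimum and N6-C7 at 1.82 Å at the saddle. The forecast of 1.90 Å for N6-C7 is 0.08 Å longer than the calculated value. The potential was trained to match ωB97M-V with def2-TZVPD.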